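In `CO[C:8](=O)[C@@:7]1(C)[CH:1]=[CH:9][C:5](C2CC2)=[CH:4]1>>CO[C:8](=O)[C@H:4]1[C:7](C)=[CH:1][CH:9]=[C:5]1C1CC1`, the ring carbon C7 carries a methyl group and the ester group, whose carbonyl carbon is C8. Its neighbour C4 bears one hydrogen and stands in a double bond to C5, and C5 holds the cyclopropyl group. The other double bond of the ring joins C1 and C9. The step drawn here, read from left to right, is a [1,5]-sigmatropic shift of an acyl group around a cyclopentadiene ring. As drawn, C8-C7 breaks and C8-C4 forms in the same step. In the ring, C7-C1 rises to a double bond, C5-C9 rises to a double bond, C4-C5 drops to a single bond and C9-C1 drops to a single bond.

The forecaster reasoned that a trigonal migrating carbon could bond to both ring termini at once. The ester carbon was expected to migrate more easily than a plain alkyl group. The forecaster thought the cyclopropyl group on C5 too remote to change the barrier much. The forecaster assumed that the quaternary centre at C7 would raise the energy of the reactant and trim the barrier a little. For the reaction energy, the forecaster judged that a methyl group on a double bond would give a more substituted diene. Moving the ester onto a carbon that bears hydrogen should also favour the product. The forecaster expected the step to run downhill on these two counts.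

For what comes next, unless something else is named, an energy here is an electronic energy at ωB97M-V/def2-TZVP on geometries from B3LYP-D3(BJ)/def2-SVP in the gas phase, and a barrier is counted from the reactant at its lowest located minimum. The calculation gives a barrier in electronic energy above the reactant at its lowest located minimum at ωB97M-V/def2-TZVP//B3LYP-D3(BJ)/def2-SVP in the gas phase that comes to 30.8 kcal/mol. The blind forecast of 24.0 kcal/mol for the barrier in electronic energy above the reactant at its lowest located minimum at ωB97M-V/def2-TZVP//B3LYP-D3(BJ)/def2-SVP in the gas phase was 6.8 kcal/mol too low. Zero-point energy enters next, giving a barrier in electronic energy with zero-point energy above the reactant at its lowest located minimum at ωB97M-V/def2-TZVP//B3LYP-D3(BJ)/def2-SVP in the gas phase that comes to 29.5 kcal/mol. Enthalpy brings a barrier in enthalpy above the reactant at its lowest located minimum at ωB97M-V/def2-TZVP//B3LYP-D3(BJ)/def2-SVP in the gas phase that comes to 29.3 kcal/mol. Free energy in the harmonic treatment stands at a barrier in free energy (harmonic, 1 atm) above the reactant at its lowest located minimum at ωB97M-V/def2-TZVP//B3LYP-D3(BJ)/def2-SVP in the gas phase that comes to 31.0 kcal/mol. The standard state names the concentration that a free energy refers to, and for a dissolved species that reference is a unit molar concentration. On that molar scale the step shows a barrier in free energy (harmonic, 1 M) above the reactant at its lowest located minimum at ωB97M-V/def2-TZVP//B3LYP-D3(BJ)/def2-SVP in the gas phase that comes to 31.0 kcal/mol. With the low modes treated after Grimme, the calculation arrives at a barrier in free energy (low modes after Grimme, 1 atm) above the reactant at its lowest located minimum at ωB97M-V/def2-TZVP//B3LYP-D3(BJ)/def2-SVP in the gas phase that comes to 30.1 kcal/mol. On the molar scale that treatment leaves a barrier in free energy (low modes after Grimme, 1 M) above the reactant at its lowest located minimum at ωB97M-V/def2-TZVP//B3LYP-D3(BJ)/def2-SVP in the gas phase that comes to 30.1 kcal/mol.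

The minimum at the reactant end of the path is a starting point of its own, and from there the climb appears as a barrier in electronic energy above the minimum at the reactant end of the path at ωB97M-V/def2-TZVP//B3LYP-D3(BJ)/def2-SVP in the gas phase that comes to 30.7 kcal/mol.

The path ends with a -2.6 kcal/mol reaction energy in electronic energy between the minima at the two ends of the path at ωB97M-V/def2-TZVP//B3LYP-D3(BJ)/def2-SVP in the gas phase. The geometry calculation itself has a -4.9 kcal/mol reaction energy in electronic energy between the minima at the two ends of the path at B3LYP-D3(BJ)/def2-SVP in the gas phase. The step closes with a -3.8 kcal/mol reaction energy in electronic energy between the separate, relaxed molecules of the two sides at ωB97M-V/def2-TZVP//B3LYP-D3(BJ)/def2-SVP in the gas phase. The blind forecast of -4.0 kcal/mol for the reaction energy in electronic energy between the separate, relaxed molecules of the two sides at ωB97M-V/def2-TZVP//B3LYP-D3(BJ)/def2-SVP in the gas phase was 0.2 kcal/mol too low, which counts as a hit.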